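The step is drawn as `C[CH:1]=[CH2:5].[H]/N=C(\N)[CH:8]=O>>[H]/N=C(\N)[C:8](=O)[CH2:5][CH2:1]C`. In propene a methyl group and one hydrogen sit on C1, next to the double bond C5-C1, and C5 is a methylene end; in the partner, C8 is the carbon of an aldehyde group, bearing H8 and the oxygen, and beside it stands a carbon with an imino group and an amino group. This step is classed by the bonds that change in it: a carbon-carbon bond forms, a carbon-hydrogen bond forms, a carbon-hydrogen bond breaks and a carbon-carbon double bond becomes a single bond; the other members are steps that start from two molecules, taken from a public data set and computed anew, that share this pattern. Of a structure only the changing bonds, and which of them have an atom in common, decide on membership; 10 non-hydrogen atoms is the largest member's size. Propene has three carbon atoms, and its partner has five non-hydrogen atoms: two carbons, two nitrogens and one oxygen. The imino nitrogen carries one hydrogen and the amino nitrogen two. Between the named atoms, the aldehyde hydrogen H8 passes from C8 to C1: C8-H8 breaks and C1-H8 forms. In the same step C5-C8 forms, joining the methylene end of propene to the aldehyde carbon, and C5-C1 drops to a single bond. At the saddle point the reacting atoms C1, H8, C8 and C5 form a ring of four atoms. In the product, `[H]/N=C(\N)[C:8](=O)[CH2:5][CH2:1]C`, the new C5-C8 bond makes C8 a ketone carbon carrying an unbranched propyl chain, and C1 is now a methylene carbon bearing the methyl group. Barriers from the separated molecules, in electronic energy, in the gas phase, on geometries optimised at B3LYP-D3(BJ)/def2-SVP. This step's barrier is 46.3 kcal/mol at B3LYP/def2-SVP and 40.7 kcal/mol at B3LYP-D3(BJ)/def2-SVP: it moves by -5.6 kcal/mol. Eight of ten of the 86 steps of its class computed alike show a move between -7.4 kcal/mol and -4.2 kcal/mol, with a median of -5.7 kcal/mol: this step lies inside that span. The barrier at B3LYP-D3(BJ)/def2-SVP of a next step computed alike is estimated by its barrier at B3LYP/def2-SVP with the class's median added, give or take 1.7 kcal/mol: it held in eight of ten or more of these steps. Taken as it is, this step's barrier at B3LYP/def2-SVP misses the one at B3LYP-D3(BJ)/def2-SVP by 5.6 kcal/mol; with the median added it reads 40.6 kcal/mol and misses by 0.1 kcal/mol: within the allowance. This step is itself among the 86 steps counted.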